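Look at the two drawings and begin with what sits where. Take the phenoxy member, `c1ccc(O/[CH:7]=[CH:1]/[O:5][CH2:6][C:9]#[CH:2])cc1`. The phenoxy group stands on C7, and C7 is doubly bonded to C1. C1 carries O5, O5 carries the methylene carbon C6, C6 is bonded to the alkyne carbon C9, and C9 is triply bonded to C2. Now take the 3-cyanophenyl member, `N#Cc1cccc(/[CH:7]=[CH:1]/[O:5][CH2:6][C:9]#[CH:2])c1`. You will find the same chain, with a 3-cyanophenyl group on C7. So what has been changed? One group, and it stands directly on a reacting atom, an atom that gains a bond.

What happens to these atoms? Here is the phenoxy case as drawn: `c1ccc(O/[CH:7]=[CH:1]/[O:5][CH2:6][C:9]#[CH:2])cc1>>c1ccc(O[C@@H:7]([CH:2]=[C:9]=[CH2:6])[CH:1]=[O:5])cc1`. C7-C2 forms and O5-C6 breaks. C1-O5 and C6-C9 rise to double bonds, C9-C2 drops from a triple to a double bond, and C7-C1 drops to a single bond. At the transition state the reacting atoms form a ring of six atoms.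

What would you forecast from the drawings alone? The forecaster reasoned that negative charge would gather over C7, C1 and O5 at the transition state. It argued that a group able to accept this charge should bring the barrier down. The 3-cyanophenyl group was thought to do this through its ring and its cyano group. The phenoxy oxygen was expected to push against that charge and to lose its conjugation with the double bond on the way to the product. The forecaster expected the 3-cyanophenyl member to have the lower barrier, and it also guessed a size for the gap.

Energies are given in electronic energy at ωB97M-V/def2-TZVP//B3LYP-D3(BJ)/def2-SVP in the gas phase, unless something else is named, and a barrier is counted from the reactant at its lowest located minimum. The blind forecast that the 3-cyanophenyl member would have the lower barrier does not hold: the barrier in electronic energy above the reactant at its lowest located minimum at ωB97M-V/def2-TZVP//B3LYP-D3(BJ)/def2-SVP in the gas phase for the phenoxy member, 29.6 kcal/mol, is lower than that for the 3-cyanophenyl member, 31.4 kcal/mol. The size of the gap: the blind forecast of 2.5 kcal/mol for the gap by which the 3-cyanophenyl member would lie below the other, both barriers taken in electronic energy above the reactant at its lowest located minimum at ωB97M-V/def2-TZVP//B3LYP-D3(BJ)/def2-SVP in the gas phase, came out 4.3 kcal/mol too large. Read from one member to the other, the barrier in electronic energy above the reactant at its lowest located minimum at ωB97M-V/def2-TZVP//B3LYP-D3(BJ)/def2-SVP in the gas phase of the 3-cyanophenyl member lies 1.8 kcal/mol above that of the phenoxy member.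

So what do you find at each transition state? The charges are IAO charges and the bond orders are of Wiberg's kind, in the IAO basis, at B3LYP-D3(BJ)/def2-SVP. C7-C2 is the bond on the atom that carries the changed group, and O5-C6 is the bond that breaks. Ask about both, and about the atoms O5 and C6 as well. The two members are about the same in the share of its change in bond order that C7-C2 has made, the share of its change in bond order that O5-C6 has made, the charge on O5 and the charge on C6, all at the transition state. Within the phenoxy member, at the transition state of the phenoxy member, O5-C6 is further along than C7-C2. And where on the path do the two saddle points stand? The transition state is early in both members.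

Now look at the two carbons of the new bond. At the atom with the changed group, the charge on C7 at the transition state of the 3-cyanophenyl member, -0.17 e, is more negative than that at the transition state of the phenoxy member, 0.04 e. At its partner, the charge on C2 at the transition state of the phenoxy member, -0.20 e, is more negative than that at the transition state of the 3-cyanophenyl member, -0.16 e.

Where does the step end? The reaction energy in electronic energy between the separate, relaxed molecules of the two sides at ωB97M-V/def2-TZVP//B3LYP-D3(BJ)/def2-SVP in the gas phase for the phenoxy member, -24.5 kcal/mol, is lower than that for the 3-cyanophenyl member, -19.3 kcal/mol.

One last comparison comes from the method that gave the geometries. The barrier in electronic energy above the reactant at its lowest located minimum at B3LYP-D3(BJ)/def2-SVP in the gas phase for the phenoxy member, 24.0 kcal/mol, is lower than that for the 3-cyanophenyl member, 27.1 kcal/mol.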